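Let us put the reactant on the board, `C/C=[N+:2](/N)[C:7](=[CH2:5])[CH2-:9]`, and read what sits around the reacting atoms. N2 carries a formal positive charge. It is doubly bonded to a carbon that bears a methyl group, it holds an amino group, and its remaining bond goes to C7. C7 in turn is drawn with a double bond to the methylene C5 and a single bond to the methylene C9, and C9 carries the formal negative charge. So plus and minus sit in one molecule, with C7 between them.

Now the products, `[CH2:5]=[C:7]=[CH2:9]` and `C/C=[N:2]/N`. The nitrogen fragment leaves as a neutral molecule, with the amino group and the carbon-nitrogen double bond still in place. The three-carbon piece leaves with C7 doubly bonded to both methylene ends. As drawn, N2-C7 breaks and C9-C7 rises to a double bond. Nothing new forms between the two fragments; the molecule simply comes apart at one bond.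

That leaves us with a handful of questions. How high is the climb for cutting this bond? Where on the path does the transition state lie? And how long is N2-C7 at the top, and again near the product end?

We need conventions to begin with. For the energies, the level is B3LYP-D3(BJ)/def2-SVP in the gas phase and the energies are given in electronic energy, unless something else is named; a barrier is counted from the minimum at the reactant end of the path. For the bonding, bond orders are Wiberg bond orders in the IAO basis and charges are IAO charges.

We walk from the reactant end and keep our eyes on the one bond that is cut, looking for the place where the energy peaks. The calculation puts it here: the transition state comes at 25% of the stretch of the path in which the bonds change. At that place the thing to look at is the distance between N2 and C7 and what is left of the bond: 25% into the stretch of the path in which the bonds change, the electronic energy at B3LYP-D3(BJ)/def2-SVP in the gas phase stands at 3.4 kcal/mol above the minimum at the reactant end of the path; N2-C7 is 1.77 Å long (bond order 0.56). On the position of this saddle point, judged by how far the bond changes have come, the transition state is early.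

For the height of the climb the calculation gives a 3.4 kcal/mol barrier in electronic energy above the minimum at the reactant end of the path at B3LYP-D3(BJ)/def2-SVP in the gas phase. With the second functional on the same geometries it gives a 3.4 kcal/mol barrier in electronic energy above the minimum at the reactant end of the path at ωB97M-V/def2-TZVP//B3LYP-D3(BJ)/def2-SVP in the gas phase.

Do the bond changes come in separate phases? On that, along the path the bonds change in one stage.

Past the top we keep following the same pair of atoms. What remains to ask is how far apart the two fragments stand close to the end of the stretch, and where the energy lies there. Near the product end the calculation has it that 96% into the stretch of the path in which the bonds change, the electronic energy at B3LYP-D3(BJ)/def2-SVP in the gas phase stands at -13.2 kcal/mol above the minimum at the reactant end of the path; N2-C7 is 2.43 Å long (bond order 0.05).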